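In the reactant `C=[C:8]([O:6]O)[O:3][C:5](C)=O` the carbon C8 is one end of a terminal double bond to a methylene group and carries two oxygen substituents. One is O6, the inner oxygen of a hydroperoxy group. The other is O3, which links C8 to the acetyl carbon C5; C5 in turn bears a methyl group and a carbonyl oxygen. The products are `C[C:5](=O)[O:6]O` and `C=[C:8]=[O:3]`. To get there the acetyl group has to pass from one oxygen to the other: C5-O6 forms, C5-O3 breaks and C8-O6 breaks, while C8-O3 rises to a double bond. The atoms C5, O3, C8 and O6 are the ones involved, and at the transition state the reacting atoms form a ring of four atoms.

From the structures alone the forecaster reasoned that a ring of this size should make the barrier anything but small. The forecaster pictured O6 as a capable nucleophile and C5 as an electrophilic acyl carbon, so it expected the motion to open with O6 swinging toward C5. The new bond was expected to develop while the old ones were still intact, and the carbonyl group would take up the incoming electron density. Only afterwards should C5-O3 lengthen. The forecaster argued that no true intermediate could exist, but that the path should nonetheless run in two stages through one saddle point, with formation followed by cleavage. The forecaster judged the two ends of the path to be of like stability, so it expected a transition state midway between them. Its estimate of the barrier should be read as a combination of the cost of the four-centre arrangement and a weak driving force.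

Before the path is followed, two conventions are needed. For the energies, the level is B3LYP-D3(BJ)/def2-SVP in the gas phase and the energies are given in electronic energy, unless something else is named; a barrier is counted from the minimum at the reactant end of the path. For the bonds, charges are IAO charges and bond orders are Wiberg bond orders in the IAO basis.

The place to look on the climb is the acetyl carbon, with its departing oxygen on one side and the incoming oxygen on the other: at 26% of the stretch of the path in which the bonds change the electronic energy at B3LYP-D3(BJ)/def2-SVP in the gas phase is 24.5 kcal/mol above the minimum at the reactant end of the path, with C5-O6 at 2.06 Å (bond order 0.13), C5-O3 at 1.63 Å (0.67), C8-O6 at 1.41 Å (0.92). The position of each bond's midpoint can then be asked for directly. In the calculation, C5-O3 is half changed at 39% of the stretch of the path in which the bonds change, whereas C5-O6 is half changed at 61% of that stretch. On the sequence at the acyl carbon, the blind forecast that C5-O6 would change before C5-O3 along the path does not hold: along the path C5-O6 lags behind C5-O3. For the remaining bond that breaks, along the path C5-O3 changes before C8-O6.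

Where does the saddle point lie among these events? According to the computed path, the transition state lies at 58% of the stretch of the path in which the bonds change. The blind forecast that the transition state would be central holds: judged by how far the bond changes have come, the transition state is central. As for the overall form of the profile, the forecast that the path would run in two stages does not hold: the path has a single stage.

The height of the saddle point comes next. The path itself has a barrier in electronic energy above the minimum at the reactant end of the path at B3LYP-D3(BJ)/def2-SVP in the gas phase that comes to 40.0 kcal/mol. A single-point refinement on the same geometries yields a barrier in electronic energy above the minimum at the reactant end of the path at ωB97M-V/def2-TZVP//B3LYP-D3(BJ)/def2-SVP in the gas phase that comes to 41.3 kcal/mol. Regarding the height, the blind forecast of 35.0 kcal/mol for the barrier in electronic energy above the minimum at the reactant end of the path at B3LYP-D3(BJ)/def2-SVP in the gas phase came out 5.0 kcal/mol too low.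

What remains is the product end, where the two fragments and the contacts between them are the thing to inspect: at 100% of the stretch of the path in which the bonds change the electronic energy at B3LYP-D3(BJ)/def2-SVP in the gas phase is 15.6 kcal/mol above the minimum at the reactant end of the path, with C5-O6 at 1.42 Å (bond order 0.92), C5-O3 at 2.53 Å (0.01), C8-O6 at 2.31 Å (0.06).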